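The bonds at issue are those around cobalt in this step: `[CoH:4]<-1(<-[C-]#[O+])(<-[C-]#[O+])(<-[CH2:3]=[CH:5]1[C@H]1O[C@@H]1/C=C/C#CC#CC#CC)<-[P:2](C)(C)c1ccccc1>>[Co:4]([C@H:5]([CH3:3])[C@@H]1[C@H](O1)/C=C/C#CC#CC#CC)(<-[C-]#[O+])(<-[P:2](c1ccccc1)(C)C)<-[C-]#[O+]`. C3-H4 forms while Co4-H4 and Co4-C3 turn into an agostic contact. The change drawn is an insertion of an alkene into a cobalt-hydrogen bond that gives the branched alkyl. In the starting complex Co4 bears dimethylphenylphosphine and two carbon monoxide ligands, and beside these it carries the hydride H4 and the terminal alkene, held side-on through C3 and C5. C3 is the terminal methylene carbon, and C5 carries an epoxide ring whose other carbon bears an alkenyl polyyne chain. The end drawing places Co4 on C5, which then bears the epoxide and the methyl group C3, with the epoxide ring intact and the phosphine and carbonyl ligands still on Co4. Behind energies and geometries stands the neural network potential OrbMol v2; OrbMol v2 was fitted to ωB97M-V/def2-TZVPD, and a small network taught at this level on like steps corrected both geometries and energies. At the start P2 stands beside H4 on Co4, and at the end it still stands beside H4.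

The forecaster was given the drawing, the kind of step, the method and a note on the starting form, and no number. The forecaster read the start as a crowded, electron-saturated hydride and reasoned that the phosphine, a better donor than carbon monoxide, enriched the hydride and strengthened back-donation into the alkene, holding it more firmly than carbonyls alone. It judged that the alkene had to turn into line with Co4-H4 first, and that this turning cost some back-donation and belonged in the barrier. It also reasoned that hydride migration from cobalt is usually easy, and it expected a moderate barrier overall. It judged that placing the metal on substituted C5 was sterically demanding, as the secondary alkyl crowded the phosphine and carbonyls, and that the end also lost the alkene donation. Against this it weighed the strong new carbon-hydrogen bond, the spent pi bond and the relief of the vacant site by an agostic contact or the epoxide oxygen, and it concluded that the step lay slightly downhill. For the saddle point it expected a tight arrangement of the metal, H4, C3 and C5, with Co4-H4 stretched only modestly and C3-H4 still long.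

The complex was treated as a singlet at all three points. How costly is the passage from start to end? Counting starts at the starting minimum, in gas-phase electronic energy. The path climbs to a saddle point 12.5 kcal/mol above the start. The path began from a single starting conformer. The second minimum sits 1.4 kcal/mol above the first, which leaves a return barrier of 11.1 kcal/mol.

How far has the hydrogen travelled at the top of the path? At the saddle point C3-H4 is 1.64 Å, in the product form 1.16 Å. The figures on the metal side follow the same points along the path. Co4-H4 goes from 1.47 Å through 1.49 Å at the saddle to 1.76 Å. Co4-C3 goes from 2.04 Å through 2.08 Å at the transition state to 2.21 Å. The alkene carbons complete the set. C5-C3 comes to 1.41 Å in the transition state, against 1.40 Å in the reactant form and 1.50 Å in the product form. At the saddle point Co4-C5 is 2.04 Å, in the product form 1.96 Å. The angle C5-Co4-H4 is 84° at the saddle point, and the angle Co4-H4-C3 is 83° at the transition state. The alkene starts turned across the bond from Co4 to H4 and has not fully lined up at the saddle point. At the end H4 and C3 are held by Co4 in an agostic contact, which the drawing does not show. Zero-point energy is missing from the electronic energies, while a hydrogen moves in this step. Forms with the ligands rearranged were not computed, and no other reactive group of the molecule was examined.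

How did the forecaster's reasoning fare against these results? The guess for the barrier, 12.0 kcal/mol, came out 0.5 kcal/mol too low. The forecast of -2.0 kcal/mol for the end minus the start lay 3.4 kcal/mol too low. For C3-H4 in the transition state the forecast stood at 1.72 Å, 0.08 Å too long, and on Co4-H4 in the transition structure the forecaster gave 1.56 Å, which is 0.07 Å too long. The drawing fixed which carbon ends on cobalt, and the calculation did not choose it.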